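Question: how high is the barrier of the step below, and in which kind of energy and from which starting point is that height counted?

The reaction as drawn is `C[CH2:1][OH:8].C/[N:2]=[CH:6]/CC(F)F>>C[CH:1]=[O:8].C[NH:2][CH2:6]CC(F)F`. C1 carries a methyl group, the hydroxyl oxygen O8 with its H8, and H1. N2 carries a methyl group and a double bond to C6, and C6 carries a methylene group joined to a difluoromethyl group. H1-C1 breaks and O8-H8 breaks, while H1-C6 forms and H8-N2 forms; C1-O8 rises to a double bond and C6-N2 drops to a single bond. As drawn, from left to right, this step is an uncatalysed transfer of two hydrogens from an alcohol to an imine. Three questions stay open. How high does the saddle point stand? How far does its height move from one kind of energy to the next? And how much hangs on the zero of the count?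

The energies begin here. The setting, unless another is named: electronic energy, ωB97M-V/def2-TZVP//B3LYP-D3(BJ)/def2-SVP, the gas phase, with a barrier measured from the separated molecules. For the saddle point of this step the calculation has a barrier that comes to 28.8 kcal/mol above the separated molecules, in electronic energy at ωB97M-V/def2-TZVP//B3LYP-D3(BJ)/def2-SVP in the gas phase. Zero-point energy is the next correction, and with it the step has a barrier that comes to 26.9 kcal/mol above the separated molecules, in electronic energy with zero-point energy at ωB97M-V/def2-TZVP//B3LYP-D3(BJ)/def2-SVP in the gas phase. The enthalpy of activation is the enthalpy of the saddle point minus that of the starting molecules, which is the electronic energy difference with the zero-point and thermal terms included. Here the enthalpy gives a barrier that comes to 26.1 kcal/mol above the separated molecules, in enthalpy at ωB97M-V/def2-TZVP//B3LYP-D3(BJ)/def2-SVP in the gas phase. Free energy is the next kind, and the calculation places there a barrier that comes to 39.0 kcal/mol above the separated molecules, in free energy (harmonic, 1 atm) at ωB97M-V/def2-TZVP//B3LYP-D3(BJ)/def2-SVP in the gas phase. The treatment of the low modes is the next thing to vary, and it brings a barrier that comes to 39.5 kcal/mol above the separated molecules, in free energy (low modes after Grimme, 1 atm) at ωB97M-V/def2-TZVP//B3LYP-D3(BJ)/def2-SVP in the gas phase. The standard state remains. With the harmonic treatment it brings a barrier that comes to 37.1 kcal/mol above the separated molecules, in free energy (harmonic, 1 M) at ωB97M-V/def2-TZVP//B3LYP-D3(BJ)/def2-SVP in the gas phase. With the low-mode treatment, the same change brings a barrier that comes to 37.6 kcal/mol above the separated molecules, in free energy (low modes after Grimme, 1 M) at ωB97M-V/def2-TZVP//B3LYP-D3(BJ)/def2-SVP in the gas phase.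

Two partners offer a second zero, the complex that they form. Counted from the complex of the two partners the barrier in electronic energy at B3LYP-D3(BJ)/def2-SVP in the gas phase is 13.4 kcal/mol higher than counted from the separated molecules. The depth of the complex is no sharp number here: in a double-zeta basis close partners borrow each other's basis functions, and that lowers both the complex and the transition state by a few kcal/mol against the separated molecules. From this second zero the calculation has a barrier that comes to 37.1 kcal/mol above the complex of the two partners, in electronic energy at ωB97M-V/def2-TZVP//B3LYP-D3(BJ)/def2-SVP in the gas phase. With zero-point energy, the same zero gives a barrier that comes to 33.6 kcal/mol above the complex of the two partners, in electronic energy with zero-point energy at ωB97M-V/def2-TZVP//B3LYP-D3(BJ)/def2-SVP in the gas phase. The enthalpy stands at a barrier that comes to 32.7 kcal/mol above the complex of the two partners, in enthalpy at ωB97M-V/def2-TZVP//B3LYP-D3(BJ)/def2-SVP in the gas phase. Free energy from this zero comes to a barrier that comes to 36.2 kcal/mol above the complex of the two partners, in free energy (harmonic, 1 atm) at ωB97M-V/def2-TZVP//B3LYP-D3(BJ)/def2-SVP in the gas phase. The low-mode treatment gives a barrier that comes to 35.1 kcal/mol above the complex of the two partners, in free energy (low modes after Grimme, 1 atm) at ωB97M-V/def2-TZVP//B3LYP-D3(BJ)/def2-SVP in the gas phase.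

Where the step leads is the last question. The step closes with a reaction energy that comes to -2.0 kcal/mol between the minima at the two ends of the path, in electronic energy at B3LYP-D3(BJ)/def2-SVP in the gas phase. The path shows a reaction energy that comes to -2.6 kcal/mol between the minima at the two ends of the path, in electronic energy at ωB97M-V/def2-TZVP//B3LYP-D3(BJ)/def2-SVP in the gas phase.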